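`CS[C:5](=[S:1])[O:3][c:2]1ccccc1C1OCCO1>>CS[C:5]([S:1][c:2]1ccccc1C1OCCO1)=[O:3]`

`CS[C:5](=[S:1])[O:3][c:2]1ccccc1-c1ccc(Br)cc1>>CS[C:5]([S:1][c:2]1ccccc1-c1ccc(Br)cc1)=[O:3]`

The pair shown is made of two reactions of a single class: each time, from left to right as drawn, a 1,3 shift of an aryl group from oxygen to sulfur in O-aryl thiono compounds.

One group separates the two reactions: the substituent on the benzene ring that carries C2. In the 1,3-dioxolan-2-yl member, this substituent is a five-membered ring with two oxygens, joined through the carbon that stands between them. In the 4-bromophenyl member, it is a second benzene ring, joined through one of its ring carbons, with bromine on the carbon opposite that point of attachment.

On the left-hand side of each reaction stands the thiono compound, with its aryl ring on oxygen. On the right-hand side stands the carbonyl compound, with that aryl ring on sulfur. In both members, C2-S1 forms and C2-O3 breaks. C5-O3 rises to a double bond, and C5-S1 drops to a single bond.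

The changed group has one position on both sides of both reactions: it stands on the ring carbon directly next to C2. That ring carbon is one bond away from C2, an atom whose bonds change. It is two bonds away from O3 on the left-hand side and two bonds away from S1 on the right-hand side. None of the bonds that form or break lies inside the changed group.

Neither kind of energy has structures of its own: structures and harmonic frequencies are those of B3LYP-D3(BJ)/def2-SVP; what is compared throughout is the reaction energy at B3LYP-D3(BJ)/def2-SVP in the gas phase; one definition serves both members: right-hand side less left-hand side, taken between the reactant and the product, each at its lowest located minimum; a difference of 1.0 kcal/mol or less is too close to call; above that, the lower reaction energy is the more negative or less positive one; zero-point correction means adding, for each molecule, the energy that its harmonic vibrations keep at absolute zero.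

The 1,3-dioxolan-2-yl member's reaction energy in electronic energy amounts to -11.7 kcal/mol, the 4-bromophenyl member's to -12.8 kcal/mol; the difference comes to 1.1 kcal/mol, and the lower value belongs to the 4-bromophenyl member.

In the zero-point-corrected energy the 1,3-dioxolan-2-yl member shows a reaction energy of -12.3 kcal/mol, the 4-bromophenyl member one of -13.3 kcal/mol; neither is named as the lower, since 1.0 kcal/mol is too close to call.

Subtracting the 1,3-dioxolan-2-yl member's reaction energy from the 4-bromophenyl member's gives the energy of a formal exchange: the 4-bromophenyl member's reaction forwards, the 1,3-dioxolan-2-yl member's backwards.

The step from electronic energy to the zero-point-corrected energy changes the reaction energy of the 1,3-dioxolan-2-yl member by -0.6 kcal/mol and that of the 4-bromophenyl member by -0.5 kcal/mol; with its sign, the difference is -1.1 kcal/mol before and -1.0 kcal/mol after the change, 0.1 kcal/mol apart.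

In this class, where 160 pairs of 145 reactions are counted, signs aside, the median is 0.6 kcal/mol for a reaction energy's shift and 0.1 kcal/mol for a difference's change, and 0.1 kcal/mol bounds the change in eight pairs out of ten; a lower member is named in electronic energy in 60 pairs; in the zero-point-corrected energy that member stays lower in 57, gives way in none, and the call is too close in 3; this pair was itself counted for the class.

For one more pair from the class, take the difference in the zero-point-corrected energy to be its value in electronic energy: within 0.1 kcal/mol of that value eight times out of ten; the lower member stays the lower in 57 of 60 pairs that can be ranked; for a single reaction energy the median shift is 0.6 kcal/mol: at least twice a difference's 0.1 kcal/mol; the counts compare one setting with the other and give no verdict on the harmonic treatment.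

This pair: a change of 0.1 kcal/mol in the difference, within the 0.1 kcal/mol that covers eight pairs in ten; the ranking that can be given in electronic energy, with the 4-bromophenyl member lower, is too close to call in the zero-point-corrected energy.

How often such an estimate holds was counted on some computed cases of the class; for further cases it may hold less often.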